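`CC(=O)[CH:7]=[N+:9]=[N-:6].CO[C:8](C)=[CH2:5]`

Start with the labels C7-C5 and N6-C8, the two bonds to be made, and find their atoms in the reaction as drawn: `CC(=O)[CH:7]=[N+:9]=[N-:6].CO[C:8](C)=[CH2:5]>>CO[C@@:8]1(C)[N:6]=[N:9][C@H:7](C(C)=O)[CH2:5]1`. As drawn, from left to right, this step is a 1,3-dipolar cycloaddition of a diazo compound to an alkene. What are the two molecules on the left? `CC(=O)[CH:7]=[N+:9]=[N-:6]` is the diazo compound: C7 carries one hydrogen and an acetyl group and is double-bonded to N9, which has the formal plus charge, and N9 is double-bonded to N6, which has the formal minus charge. `[CH2:5]=[C:8](C)OC` is the alkene: C5 is a methylene end, double-bonded to C8, and C8 carries a methoxy group and a methyl group. And on the right? `CO[C@:8]1(C)[CH2:5][C@@H:7](C(C)=O)[N:9]=[N:6]1` is one neutral molecule with a ring of five atoms, C7, N9, N6, C8 and C5 in that order, and a double bond between the two nitrogens. Which bonds are gone? No bond vanishes outright: C7-N9 drops to a single bond, and C5-C8 drops to a single bond. What does C8 carry on the product side? Its methoxy oxygen, its methyl carbon, N6 and C5. The product is drawn with a fixed configuration at C7 and at C8. Only the level of the energy changes: the geometries are those of B3LYP-D3(BJ)/def2-SVP; all energies are electronic energies in the gas phase; each reaction energy is taken between the separate, relaxed molecules of the two sides. For this step the calculation gives a reaction energy of -24.1 kcal/mol at B3LYP-D3(BJ)/def2-SVP and of -18.4 kcal/mol at B3LYP-D3(BJ)/def2-TZVP: the reaction energy shifts by +5.7 kcal/mol. In this class, with 719 steps counted, the median shift is +4.7 kcal/mol, with eight of ten between +3.8 kcal/mol and +6.3 kcal/mol; this step, one of those counted, lies inside that span. On a further step of the class, the reaction energy at B3LYP-D3(BJ)/def2-TZVP is estimated as the one at B3LYP-D3(BJ)/def2-SVP plus 4.7 kcal/mol, usually to within 1.6 kcal/mol (how far the span above reaches from its median); what the margin covers is the shift's spread among the counted steps, not the error of either level. This step by the rule: -24.1 kcal/mol plus 4.7 kcal/mol comes to -19.4 kcal/mol, where B3LYP-D3(BJ)/def2-TZVP gives -18.4 kcal/mol, a gap of 1.0 kcal/mol, inside the margin.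

How often such an estimate holds was counted on some computed cases of the class; for further cases it may hold less often.

B3LYP-D3(BJ)/def2-TZVP puts this step's reaction energy too high: on the same geometries ωB97M-V/def2-TZVP gives -30.2 kcal/mol.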